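Two new bonds have to be made in `CC(C)/[CH:3]=[S+:2]/[O-:4].O=C[CH:6]=[CH2:9]>>CC(C)[C@@H:3]1[S:2][O:4][C@H:6](C=O)[CH2:9]1`: C3-C9 and O4-C6.

As drawn, from left to right, this step is a 1,3-dipolar cycloaddition of a sulfine (a thiocarbonyl oxide) to an alkene.

As a synthetic chemist, I start with the sulfine, `CC(C)/[CH:3]=[S+:2]/[O-:4]`. Its carbon, C3, carries one hydrogen and an isopropyl group and is double-bonded to S2. S2 carries the formal positive charge and is bonded to O4, which carries the formal negative charge. The chain C3, S2, O4 therefore has sulfur in the middle, with a carbon at one end and an oxygen at the other.

The other partner is acrolein, `[CH2:9]=[CH:6]C=O`. Its carbon-carbon double bond runs from C9, a methylene end with two hydrogens, to C6, which carries one hydrogen and the aldehyde group. The carbon-oxygen double bond of that aldehyde group is drawn unchanged on both sides of the arrow.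

Now pair up the ends. The carbon end of the sulfine, C3, meets the methylene end, C9, and C3-C9 forms. The oxygen end, O4, meets C6, the carbon bearing the aldehyde group, and O4-C6 forms. In the same step, C3-S2 drops to a single bond and C9-C6 drops to a single bond. S2-O4 is drawn as a single bond on both sides of the arrow. Both formal charges are gone in the product, `CC(C)[C@H]1C[C@@H](C=O)OS1`.

That product is a saturated ring of five atoms, running C3, S2, O4, C6, C9 and back to C3. Sulfur and oxygen are neighbours in it. C3 keeps its hydrogen and isopropyl group and is now bonded to S2 and C9. C6 keeps its hydrogen and aldehyde group and is now bonded to O4 and C9. C9 is a methylene group between these two substituted carbons. Both C3 and C6 are stereocentres, each drawn with a defined configuration.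

At the saddle point the reacting atoms form a ring of five atoms, and the arrangement is endo, with acrolein's carbonyl group s-trans to the reacting C9-C6 double bond. How far have C3-C9 and O4-C6 come at that point?

How far a bond has come means the share that it has made of its change in Wiberg bond order between the path's two ends; energies are electronic, at B3LYP-D3(BJ)/def2-SVP, in the gas phase, counted from the complex of the two partners. The step has a barrier of 11.7 kcal/mol and a reaction energy of -38.6 kcal/mol. At the saddle point C3-C9 measures 2.13 Å (bond order 0.43) and O4-C6 measures 2.29 Å (bond order 0.24). 33%: so far, on the mean, the two forming bonds have come at the saddle point; over 299 steps of the class, computed alike, the median is 37%, and the middle eight tenths run from 33% to 39%: this step lies at the lower edge of that span, within a point of its end. Halved at the median of their reaction energies, -30.6 kcal/mol, these steps show a median of 36% at the saddle points of the more downhill half and of 38% in the other half: in this class the bonds have come less far at the saddle points of the more downhill steps; this step is of the more downhill half. Beside two other classes computed alike, from the most downhill on, each with its median reaction energy and the median of how far the bonds have come at its saddle points: 166 steps of the kind an intramolecular Diels-Alder reaction: -36.3 kcal/mol, 35%; this step's own class, 299 steps: -30.6 kcal/mol, 37%; 333 steps of the kind a cheletropic loss of carbon monoxide from a cyclic ketone to a diene: +28.4 kcal/mol, 58%. In this step's class the bonds have come within 4 points of the class's median in eight of ten or more of the steps: so much to allow for on a next step of the class; less far the more downhill that next step is. The def2-SVP basis is too small for the bonds of oxidised sulfur. With the geometries unchanged, a better level, ωB97M-V/def2-TZVP, gives this step a barrier of 20.4 kcal/mol and a reaction energy of -32.6 kcal/mol. At ωB97M-V/def2-TZVP the median reaction energy for this step's class would be about -27 kcal/mol in place of -30.6 kcal/mol.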